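Which bonds have to be made and which have to be broken? Read them off the reaction as drawn: `Fc1ccc([C:7]#[N+:4][N-:2][CH:3]=[CH2:1])cc1>>Fc1ccc([C:7]2=[N:4][N:2]=[CH:3][CH2:1]2)cc1`. As drawn, from left to right, this step is a 1,5-electrocyclisation of an N-vinyl nitrile imine.

Now go through the bonds with me. What is new? One bond forms, C7-C1, and it joins the two ends of the chain that runs C7, N4, N2, C3, C1. What breaks? Nothing breaks outright: every other change is a change of bond order between atoms that stay joined. Take C3-C1: it is a double bond in `[CH2:1]=[CH:3][N-:2][N+:4]#[C:7]c1ccc(F)cc1`, and it drops to a single bond in `Fc1ccc([C:7]2=[N:4][N:2]=[CH:3][CH2:1]2)cc1`. Take N2-C3: it is a single bond on the left, and it rises to a double bond on the right. And C7-N4? You see a triple bond on the left and a double bond on the right. The two nitrogens are joined by a bond drawn single on both sides.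

What about the charges as drawn? On the left, N4 carries a formal plus and N2 a formal minus. On the right, the structure is drawn with no formal charges at all.

What does this step bear at its reacting atoms? C7 bears a phenyl ring with a fluorine para to C7, and that ring stays on C7 from left to right. N4 and N2 bear no group of any kind: each is bonded within the chain alone. C3 bears one hydrogen and keeps it. C1 is a methylene end with two hydrogens, and on the right it is a methylene group between C7 and C3. The vinyl group on N2 therefore carries no substituent beyond its three hydrogens.

And what do you have at the end? Count the atoms of the ring in the product: three carbons and two nitrogens, a five-membered ring with two double bonds in it, and the fluorinated phenyl ring attached from outside.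

Counted from the minimum at the reactant end of the path, the energies are electronic, at B3LYP-D3(BJ)/def2-SVP in the gas phase; how far a bond has come is measured by the share made of its change in Wiberg bond order from end to end of the path. The barrier comes to 17.0 kcal/mol, the reaction energy to -38.5 kcal/mol. The saddle point in numbers: C7-C1 2.40 Å (bond order 0.33). The forming bond has come 28% of its way at the saddle point; the 104 steps of its class computed alike show a median of 26%, eight of ten between 25% and 28%: this step lies at the upper edge of that span, within a point of its end. Up to a reaction energy of -39.9 kcal/mol, their median, these steps make up the more downhill half, with saddle points at a median of 26%; the other half at 27%: within a point of each other: in this class the two halves do not part; this step is of the less downhill half. Three classes computed alike, in the order of their median reaction energies, each with that median and with the median of how far the bonds have come at its saddle points: this step's own class, 104 steps: -39.9 kcal/mol, 26%; 195 steps of the kind a rearrangement of an isocyanide to a nitrile: -19.3 kcal/mol, 61%; 160 steps of the kind a loss of dihydrogen from a five-membered ring (a 1,4-elimination across the ring): +9.0 kcal/mol, 46%. On a next step of this step's class allow for 2 points to either side of the class's median: eight of ten or more of its steps lie within that. With the geometries unchanged, a better level, ωB97M-V/def2-TZVP, gives this step a reaction energy of -50.4 kcal/mol. ωB97M-V/def2-TZVP also gives this step a barrier of 12.7 kcal/mol, though there it is not clearly the better level. At ωB97M-V/def2-TZVP the median reaction energy for this step's class would be about -51 kcal/mol in place of -39.9 kcal/mol.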